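The forecaster had the two drawn structures, the bonds that change, the level of theory and the medium, and not one computed number. The starting material is `[H]/N=C(\[N+]#[C-])NC(C)=O`, and what comes out is `[H]/N=C(\C#N)NC(C)=O`. With labels the whole step is `[H]/N=[C:7](/NC(C)=O)[N+:8]#[C-:6]>>[H]/N=[C:7](/NC(C)=O)[C:6]#[N:8]`. C7 is the carbon that carries the imino nitrogen and the nitrogen of the acetamide group. In the starting material C7 is joined to N8, and C6 is the free end of the two-atom unit. In the product C7 is joined to C6, and N8 is the free end. The C7-N8 bond breaks and the C7-C6 bond forms. C6 and N8 stay joined on both sides of the arrow.

From this much, the forecaster pictured C7 sliding across the two-atom unit in a single move. It reasoned that C7 would bridge C6 and N8 roughly evenly at the top of the path. The forecaster thought that the two nitrogen neighbours of C7 would steady the positive character building up there as N8 lets go. It reasoned that this help should bring the barrier below that of a plain alkyl analogue. On the lengths, the forecaster expected both partial bonds to be stretched. It guessed that the forming bond would be the longer of the two, since the forecaster judged the finished carbon-carbon bond to be the longer kind by nature. The forecaster concluded that a bridged structure with neither bond near its resting length should lie midway between the two ends of the path.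

Now to the geometry that the calculation delivers. The reacting atoms C7, C6 and N8 form a ring of three atoms at the saddle point, and the vibration that carries the molecule across it has a single imaginary frequency of 485i cm-1. The new bond comes first in this reading. The optimised saddle point shows a C7-C6 distance of 1.79 Å at the transition state, to be set beside a C7-C6 distance of 1.46 Å at the product end of the path. The blind forecast of 1.85 Å for C7-C6 at the transition state came out 0.06 Å too long, which counts as a hit. For the bond that is given up, the starting point is a C7-N8 distance of 1.40 Å at the reactant end of the path, and the top of the path has a C7-N8 distance of 1.84 Å at the transition state. On this second length, the forecast of 1.80 Å for C7-N8 came out 0.04 Å too short, which counts as a hit.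

Lengths are one way of reading a saddle point, and bond orders are another. A word on definitions: the charges are IAO charges and the bond orders are of Wiberg's kind, in the IAO basis, at B3LYP-D3(BJ)/def2-SVP. The two partial bonds carry a bond order of 0.49 for C7-C6 at the transition state and a bond order of 0.39 for C7-N8. The link inside the two-atom unit has a bond order of 2.44 for C6-N8. Counted as progress, C7-C6 stands at 47% of its change in bond order, and C7-N8 stands at 62% of its change in bond order. In the average, on average the two forming and breaking bonds stand at 55% of their change in bond order. As for the course of the path, along the path the bonds change in one stage. Concerning the place of the saddle point between the two ends, the blind forecast that the transition state would be central holds: this is a central transition state.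

What remains is the energy, the number a synthetic chemist asks for at once. The convention comes before it: what follows is electronic energy at ωB97M-V/def2-TZVP on geometries from B3LYP-D3(BJ)/def2-SVP in the gas phase wherever nothing else is named, with each barrier counted from the minimum at the reactant end of the path. Across the whole step the calculation returns a reaction energy in electronic energy between the minima at the two ends of the path at ωB97M-V/def2-TZVP//B3LYP-D3(BJ)/def2-SVP in the gas phase that comes to -14.7 kcal/mol. The climb to the three-atom ring comes out as a barrier of 32.8 kcal/mol in electronic energy above the minimum at the reactant end of the path at ωB97M-V/def2-TZVP//B3LYP-D3(BJ)/def2-SVP in the gas phase. The blind forecast of 33.0 kcal/mol for the barrier in electronic energy above the minimum at the reactant end of the path at ωB97M-V/def2-TZVP//B3LYP-D3(BJ)/def2-SVP in the gas phase came out 0.2 kcal/mol too high, which counts as a hit.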